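`C[c:9]1o[c:6](C)[c:4](N)[n:7]1`

Both reactions start from an oxazole ring that carries an amino group on C4 and a methyl group on C6. The methyl member is `C[c:9]1o[c:6](C)[c:4](N)[n:7]1`, the hydrogen member `C[c:6]1o[cH:9][n:7][c:4]1N`. The one thing changed is the group on C9, the ring carbon that stands between the oxygen and N7.

What must happen? A new bond, C9-C6, forms across the ring, as in `C[c:9]1o[c:6](C)[c:4](N)[n:7]1>>C[C:9]12O[C:6]1(C)[C:4](N)=[N:7]2`. The oxygen, C9 and C6 then make a ring of three atoms, joined along that new bond to a ring of four atoms. The varied group sits directly on one of the two atoms that become bonded.

Which member should have the easier climb? The forecaster reasoned that in the methyl member the two closing carbons each bear a methyl group, and that these two groups would be pushed toward each other as the carbons approach. It reasoned that the hydrogen member would escape this cost. The forecaster thought that a methyl group on C9 would also stabilise the flat starting ring somewhat. It therefore expected the hydrogen member to cross the lower barrier, by a small margin.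

How high are the barriers? For the energies, what follows is electronic energy at ωB97M-V/def2-TZVP on geometries from B3LYP-D3(BJ)/def2-SVP in the gas phase wherever nothing else is named, with each barrier counted from the minimum at the reactant end of the path. On the order of the two barriers, the blind forecast that the hydrogen member would have the lower barrier does not hold: the barrier in electronic energy above the minimum at the reactant end of the path at ωB97M-V/def2-TZVP//B3LYP-D3(BJ)/def2-SVP in the gas phase for the methyl member, 82.3 kcal/mol, is lower than that for the hydrogen member, 86.5 kcal/mol. The calculation gives the difference directly: the barrier in electronic energy above the minimum at the reactant end of the path at ωB97M-V/def2-TZVP//B3LYP-D3(BJ)/def2-SVP in the gas phase of the methyl member lies 4.2 kcal/mol below that of the hydrogen member. On the size of the gap, the blind forecast of 1.5 kcal/mol for the gap by which the hydrogen member would lie below the other, both barriers taken in electronic energy above the minimum at the reactant end of the path at ωB97M-V/def2-TZVP//B3LYP-D3(BJ)/def2-SVP in the gas phase, came out 5.7 kcal/mol too large.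

How far has the new bond come at the saddle point? Here by bond order is meant the Wiberg bond order in the IAO basis, at B3LYP-D3(BJ)/def2-SVP. For the closing bond, the share of its change in bond order that C6-C9 has made at the transition state of the hydrogen member, 30%, and the share of its change in bond order that C9-C6 has made at the transition state of the methyl member, 31%, are about the same. As for the position on the path, the transition state is early in both members.

Where does the step end? According to the calculation, the reaction energy in electronic energy between the minima at the two ends of the path at ωB97M-V/def2-TZVP//B3LYP-D3(BJ)/def2-SVP in the gas phase for the hydrogen member, 55.7 kcal/mol, and that for the methyl member, 54.8 kcal/mol, are about the same.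

What does the level of the geometries give for the two climbs? The calculation gives an 86.3 kcal/mol barrier in electronic energy above the minimum at the reactant end of the path at B3LYP-D3(BJ)/def2-SVP in the gas phase for the methyl member. Beside it stands a 90.3 kcal/mol barrier in electronic energy above the minimum at the reactant end of the path at B3LYP-D3(BJ)/def2-SVP in the gas phase for the hydrogen member.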